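In the step `C[C:1]1(C)[CH:8]=[C:4](c2c(F)c(F)c(F)c(F)c2F)[CH:5]=[CH:2][S:7]1>>C[C:1](C)=[CH:8]/[C:4](c1c(F)c(F)c(F)c(F)c1F)=[CH:5]\[CH:2]=[S:7]`, two methyl groups sit on the saturated ring carbon C1, which is bonded to the sulfur S7. A pentafluorophenyl group sits on C4, and C8 lies between C4 and C1. C2, the other ring neighbour of S7, carries a hydrogen, as do C5 and C8. Reading both sides as drawn, S7-C1 breaks. S7-C2 rises to a double bond, C1-C8 rises to a double bond and C4-C5 rises to a double bond; C8-C4 drops to a single bond and C5-C2 drops to a single bond.

The step drawn here, read from left to right, is a six-electron ring opening of a 2H-thiopyran, in which the bond from sulfur to the saturated ring carbon breaks, to an open-chain thiocarbonyl compound with a cis middle double bond.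

The forecaster reasoned that the cost of the step would come from stretching the carbon-sulfur bond at C1 against the gain of new conjugation. The forecaster expected the two methyl groups to lower the barrier. The pentafluorophenyl group was thought to be a spectator. The forecaster argued that the new carbon-sulfur double bond would be weak and would fail to pay back the lost ring bond. It reasoned that the extended conjugation of the open chain would offset part of that loss. The forecaster expected the ring-closed form to be the more stable one.

How high does the saddle point stand? What follows is electronic energy at ωB97M-V/def2-TZVP on geometries from B3LYP-D3(BJ)/def2-SVP in the gas phase wherever nothing else is named, with each barrier counted from the reactant at its lowest located minimum. The calculation arrives at a barrier of 31.8 kcal/mol in electronic energy above the reactant at its lowest located minimum at ωB97M-V/def2-TZVP//B3LYP-D3(BJ)/def2-SVP in the gas phase. Concerning the height of this climb, the blind forecast of 27.0 kcal/mol for the barrier in electronic energy above the reactant at its lowest located minimum at ωB97M-V/def2-TZVP//B3LYP-D3(BJ)/def2-SVP in the gas phase came out 4.8 kcal/mol too low.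

Beside the bare electronic figure stand the other kinds of energy. With zero-point energy included, the step has a barrier of 30.5 kcal/mol in electronic energy with zero-point energy above the reactant at its lowest located minimum at ωB97M-V/def2-TZVP//B3LYP-D3(BJ)/def2-SVP in the gas phase. Passing on to enthalpy brings a barrier of 30.6 kcal/mol in enthalpy above the reactant at its lowest located minimum at ωB97M-V/def2-TZVP//B3LYP-D3(BJ)/def2-SVP in the gas phase. The free energy comes next, with a barrier of 30.3 kcal/mol in free energy (harmonic, 1 atm) above the reactant at its lowest located minimum at ωB97M-V/def2-TZVP//B3LYP-D3(BJ)/def2-SVP in the gas phase. Going from electronic energy to free energy (harmonic, 1 atm) at B3LYP-D3(BJ)/def2-SVP in the gas phase lowers the barrier, counted from the reactant at its lowest located minimum, by 1.5 kcal/mol. Treating the low modes after Grimme leads to a barrier of 30.2 kcal/mol in free energy (low modes after Grimme, 1 atm) above the reactant at its lowest located minimum at ωB97M-V/def2-TZVP//B3LYP-D3(BJ)/def2-SVP in the gas phase.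

The standard state of a free energy fixes the reference concentration of each dissolved species. On the molar footing, the harmonic treatment comes to a barrier of 30.3 kcal/mol in free energy (harmonic, 1 M) above the reactant at its lowest located minimum at ωB97M-V/def2-TZVP//B3LYP-D3(BJ)/def2-SVP in the gas phase. The low-mode treatment on that footing stands at a barrier of 30.2 kcal/mol in free energy (low modes after Grimme, 1 M) above the reactant at its lowest located minimum at ωB97M-V/def2-TZVP//B3LYP-D3(BJ)/def2-SVP in the gas phase.

The path leads on to the open chain. The step shows a reaction energy in electronic energy between the minima at the two ends of the path at ωB97M-V/def2-TZVP//B3LYP-D3(BJ)/def2-SVP in the gas phase that comes to 24.8 kcal/mol. The calculation also has a reaction energy in electronic energy between the minima at the two ends of the path at B3LYP-D3(BJ)/def2-SVP in the gas phase that comes to 19.0 kcal/mol. Last comes a reaction energy in electronic energy between the separate, relaxed molecules of the two sides at ωB97M-V/def2-TZVP//B3LYP-D3(BJ)/def2-SVP in the gas phase that comes to 19.6 kcal/mol. The blind forecast of 9.0 kcal/mol for the reaction energy in electronic energy between the separate, relaxed molecules of the two sides at ωB97M-V/def2-TZVP//B3LYP-D3(BJ)/def2-SVP in the gas phase came out 10.6 kcal/mol too low.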